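`O(C)C(=O)[c:8]1[c:3]([NH:6][C:4](=[O:5])[CH2:2][O:1]c2ccc(Br)cc2)ccs1`

Look first at what surrounds the moving part. N6 carries H6 and the thiophene ring, joined through C3, while C4 carries O5 and the methylene carbon C2, and from C2 a chain runs through O1 to a bromophenyl ring. On C8, the ring carbon bonded to C3, sits a methyl ester. Here is the whole molecule: `O(C)C(=O)[c:8]1[c:3]([NH:6][C:4](=[O:5])[CH2:2][O:1]c2ccc(Br)cc2)ccs1`. What happens here is a rotation about the bond from carbon to nitrogen of an N-aryl amide. You can find the axis at once, for C4-N6 joins the carbonyl carbon to the nitrogen, and everything on N6 turns against everything on C4. Both energies and geometries come from OrbMol v2 (a neural network potential).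

Now, what does the drawing leave open? Which group on N6 faces O5 at each end? C3 and H6 trade places: C3 is on the side of O5 in the starting form, H6 in the final form. How do the torsions carry that exchange? In the starting form the torsion angle O5-C4-N6-H6 is about 180°, at the top of the barrier 67°, in the final form about 5°. In the starting form the torsion O5-C4-N6-C3 is about 0°, at the top of the barrier -71°, in the final form about 165°. And how do the groups pass the carbonyl on their way? At the top of the barrier both groups on N6 lean toward O5, one on each face of the carbonyl plane.

Does the axis itself stretch? C4-N6 moves from 1.37 Å in the starting form to 1.44 Å at the top of the barrier and to 1.37 Å in the final form. What about the nitrogen, does it stay planar? The angle sum at N6 goes from 360° in the starting form to about 345° at the top of the barrier and to 358° in the final form. Does the thiophene ring keep its place against the amide? The twist about C3-N6 (zero when flat) goes from about 0° in the starting form to about 25° at the top of the barrier and to about 25° in the final form. Does the chain on C2 stay still while all this goes on? A turn about C4-C2 comes with the motion. In the starting form the torsion N6-C4-C2-O1 is about 165°, at the top of the barrier -176°, in the final form about -65°. And the neighbouring bond, what does it do? In the starting form C4-C2 is 1.53 Å, at the top of the barrier 1.51 Å, in the final form 1.53 Å.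

Turn now to the energies, and fix your reference first. Barriers count from the starting minimum, in gas-phase electronic energy, unless noted. The passage over the top costs a barrier of 16.2 kcal/mol in electronic energy. The path was traced from a single starting conformer. You can set beside that figure a free energy barrier of 15.8 kcal/mol at 298 K and one atmosphere (Grimme's treatment of low modes). OrbMol v2 mimics ωB97M-V in def2-TZVPD. What about the end of the path? The end lies 4.8 kcal/mol above the start in electronic energy, and the free energy of the step at 298 K comes to 5.5 kcal/mol. Only one of the two paths over the top was followed. From the final form you then read a return barrier of 11.4 kcal/mol in electronic energy.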